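Which bonds are made and broken in the step `CO[B:2](OC)[CH2:4]/[CH:9]=[CH:3]\C.FC(F)(F)[CH:5]=[O:1]>>CO[B:2](OC)[O:1][C@H:5](C(F)(F)F)[C@H:3](C)[CH:9]=[CH2:4]`, what stands at the reacting atoms, and what do the two sides of this step come to in the calculation?

Two bonds have to be made, C3-C5 and B2-O1, and one has to be broken, C4-B2. As drawn, from left to right, this step is an allylboration of an aldehyde.

Two molecules stand on the left. One is a boronic ester: the boron atom B2 bears two methoxy groups and is bonded to the methylene carbon C4 of a butenyl chain. In that chain C3 carries a methyl group, and this methyl group is drawn cis to C4 across the double bond C3-C9. The other molecule is trifluoroacetaldehyde, whose carbonyl carbon C5 bears a trifluoromethyl group and a hydrogen atom and is double-bonded to the oxygen atom O1.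

One molecule stands on the right, a borate ester in which O1 links B2 to C5. The new bond C3-C5 joins the methyl-bearing alkene carbon of the chain to the carbonyl carbon. The new bond B2-O1 joins the boron atom to the carbonyl oxygen. C4-B2 is lost, and C4 becomes the terminal methylene carbon of a vinyl group. C3-C9 drops to a single bond, C9-C4 rises to a double bond, and O1-C5 drops to a single bond. The product is drawn as one stereoisomer, with the configuration specified at both C3 and C5.

Energies, geometries and harmonic frequencies alike come from B3LYP-D3(BJ)/def2-SVP, gas phase; for both reaction energies the reactant side's energy is taken off the product side's: a difference between the separate, relaxed molecules of the two sides; throughout this class two molecules become one. This step has an electronic reaction energy of -54.8 kcal/mol; with zero-point energy it stands at -51.0 kcal/mol: a correction of +3.8 kcal/mol. Zero-point energy is what vibrations hold even at absolute zero; where two molecules join, part of their translation and rotation turns into new vibrations, which add to the product side's zero-point energy. For the 22,029 computed steps of whatever class in which two molecules become one, the largest with 28 non-hydrogen atoms, the corrections centre on a median of +4.5 kcal/mol, with four in five between +3.4 kcal/mol and +5.6 kcal/mol; without a class to go by, the estimate is the electronic reaction energy plus 4.5 kcal/mol, give or take 1.1 kcal/mol. That count is mostly of cycloadditions, though, and a whole class of any kind can lie outside its margin. In this class by itself 98 steps are counted: a median correction of +4.0 kcal/mol, with four in five from +3.3 kcal/mol to +4.6 kcal/mol; this step's own correction lies inside that range. The finer rule puts the reaction energy with zero-point energy of a further step of the class at its electronic reaction energy plus 4.0 kcal/mol, margin 0.7 kcal/mol, as far as that range reaches from the median; the two margins come from how far the corrections scatter; the error of the level itself is in neither. For this step the count of molecules alone leads to -50.3 kcal/mol, the calculation to -51.0 kcal/mol: a gap of 0.7 kcal/mol, inside the count's margin of 1.1 kcal/mol. By the class's rule the estimate is -54.8 kcal/mol plus 4.0 kcal/mol, or -50.8 kcal/mol: a gap of 0.2 kcal/mol to the computed -51.0 kcal/mol, inside that rule's margin of 0.7 kcal/mol; of the two the class's rule lands nearer.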